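The ring of atoms in which the bonds change belongs to the saddle point of this step, `O=[CH:1][CH:7](C[C:5](O)=[O:9])[OH:6]>>O=[CH:1][C:5](O)(C[CH:7]=[O:6])[OH:9]`, and it runs through C1, C7, O6, H6, O9 and C5. A class here gathers steps in which the same bonds change; in this step a carbon-carbon bond forms, a hydrogen-oxygen bond forms, a carbon-carbon bond breaks, a hydrogen-oxygen bond breaks, a carbon-oxygen single bond becomes a double bond and a carbon-oxygen double bond becomes a single bond; its fellow members are steps that start from one molecule, from two public data sets, recomputed here. Of a structure only the changing bonds, and which of them have an atom in common, decide on membership; 10 non-hydrogen atoms is the largest member's size.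

The reactant is an open chain of four carbons with a carbonyl group at each end. C1 is an aldehyde carbon, bearing its oxygen and one hydrogen, and it is bonded to C7. C7 bears one hydrogen, the hydroxyl group O6-H6 and a methylene carbon. That methylene carbon is bonded to C5, the carbon of a carboxylic acid group, which bears the carbonyl oxygen O9 and a hydroxyl oxygen. In the step, C1-C7 breaks and C5-C1 forms, which detaches the aldehyde group from C7 and joins it to the acid carbon. O6-H6 breaks and O9-H6 forms, which places H6 on the carbonyl oxygen of the acid. C7-O6 rises to a double bond and C5-O9 drops to a single bond. In the product, C5 bears two hydroxyl groups, one of them O9-H6, and the aldehyde carbon C1, while C7 is a new aldehyde carbon.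

Measured from the minimum at the reactant end of the path, the two barriers share one level, B3LYP-D3(BJ)/def2-SVP in the gas phase, which also gave geometries and harmonic frequencies; in this class one molecule passes through the saddle point. The zero-point energy is the vibrational energy left at absolute zero; the saddle point's share less the starting point's is added to the electronic barrier. For this step the calculation gives 69.2 kcal/mol in electronic energy and 65.3 kcal/mol with zero-point energy: its correction is -3.9 kcal/mol. In the 162 steps counted for this class the median correction is -3.3 kcal/mol, four in five from -4.6 kcal/mol to -2.2 kcal/mol; this step's correction lies inside that range. The rule to carry over: electronic barrier less 3.3 kcal/mol gives the barrier with zero-point energy, within 1.3 kcal/mol for at least four in five counted steps. What the median correction gives here, 65.9 kcal/mol, misses the computed 65.3 kcal/mol by 0.6 kcal/mol: inside the margin.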